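Which bonds have to be made and broken, between which labelled atoms, in `CC[N+:6](=[CH2:3])[O-:8].C/[CH:5]=[CH:1]/C(F)(F)F>>CC[N:6]1[CH2:3][C@H:1](C(F)(F)F)[C@@H:5](C)[O:8]1`? As drawn, from left to right, this step is a 1,3-dipolar cycloaddition of a nitrone to an alkene. C3-C1 forms and O8-C5 forms. No atom leaves its partner: C3-N6 drops to a single bond, and C1-C5 drops to a single bond. The nitrone `[CH2:3]=[N+:6]([O-:8])CC` has the nitrogen N6 as its middle atom, with a formal positive charge and an ethyl group; N6 is joined by a double bond to the methylene carbon C3 and by a single bond to O8, which has a formal negative charge. The alkene `C/[CH:5]=[CH:1]/C(F)(F)F` is drawn trans: C1 bears the trifluoromethyl group and one hydrogen, and C5 bears the methyl group and one hydrogen. The product `CC[N:6]1[CH2:3][C@H:1](C(F)(F)F)[C@@H:5](C)[O:8]1` has no formal charges and a five-membered ring with the atoms in the order N6, C3, C1, C5, O8; C1 and C5 are its two drawn stereocentres. A solvent model enters by single points alone, on the geometries optimised in the gas phase; every barrier is taken from the separated molecules; every barrier here is an electronic energy at B3LYP-D3(BJ)/def2-SVP. This step's numbers are for its endo transition state. Endo and exo go by the alkene's methyl group here, and not by its trifluoromethyl group. In a conductor-like polarizable continuum model of acetonitrile this step's barrier is 8.6 kcal/mol; in the SMD (solvation model based on density) continuum model of acetonitrile it is 7.8 kcal/mol; the shift with the change of model is -0.8 kcal/mol. Among the steps counted for the class, 513 in all, the median of the shifts is -0.6 kcal/mol, and -1.0 kcal/mol to -0.1 kcal/mol is the span of eight in ten; this step, itself counted, lies within that span. Turning to a further step of this class, take 0.6 kcal/mol off its barrier in the conductor-like model of acetonitrile to estimate the one in the SMD model of acetonitrile; that estimate has a margin of 0.5 kcal/mol (so far does the span reach from its median); the margin tells how well the one model's barrier can stand in for the other's, nothing on either model's accuracy; with 0.5 kcal/mol of margin on 0.6 kcal/mol, eight cases of ten share the sign of the shift, while its size runs from -1.0 kcal/mol to -0.1 kcal/mol. With this step's own numbers the rule reads 8.6 kcal/mol less 0.6 kcal/mol, or 8.0 kcal/mol, and the calculation in the SMD model of acetonitrile has 7.8 kcal/mol, so that 0.2 kcal/mol lies between the two, inside the margin; with nothing taken off the gap would be 0.8 kcal/mol.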